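Let us put the step on the board: `CO[C:5]1=[CH:2]C[CH:6]=[CH:9]1.CC(=O)OC[CH:7]=[O:3]>>CO[C:5]1=[CH:9][C@H:6]2C[C@@H:2]1[C@H:7](COC(C)=O)[O:3]2`. On the left stands a five-membered ring with a methoxy group on C5. C5 is bonded to C2 and to C9, with a double bond to C2, and C9 carries a double bond to C6. One methylene carbon links C2 and C6 across the ring. The partner is an aldehyde: C7 is the carbonyl carbon, O3 is its oxygen, and the other group on C7 is the acetoxymethyl group. As drawn, from left to right, this step is a hetero-Diels-Alder reaction of a diene with a heterodienophile.

Now we read the changes off the two sides. Two bonds form, C2-C7 and C6-O3. C7-O3 drops to a single bond. C2-C5 drops to a single bond, and so does C9-C6, while C5-C9 rises to a double bond. The methoxy group stays on C5 and the acetoxymethyl group stays on C7. The saddle point we take up is the exo one, and its reacting atoms form a ring of six.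

How high is the barrier of this step? From where do we count it, and what becomes of the number when the method or the surroundings change?

We need a convention for the first number: energies are given in electronic energy at ωB97M-V/def2-TZVP//B3LYP-D3(BJ)/def2-SVP in the gas phase and a barrier is counted from the separated molecules, unless something else is named. On that footing the calculation gives a 15.9 kcal/mol barrier at ωB97M-V/def2-TZVP//B3LYP-D3(BJ)/def2-SVP in the gas phase, in electronic energy, above the separated molecules.

Where does the count begin, though? Two partners offer two starting points: the separated molecules, and the complex they form at the reactant end of the path. From that complex we have a 24.1 kcal/mol barrier at ωB97M-V/def2-TZVP//B3LYP-D3(BJ)/def2-SVP in the gas phase, in electronic energy, above the complex of the two partners. We can also set the two starting points side by side on the method that produced the geometries. Counted from the complex of the two partners the barrier in electronic energy at B3LYP-D3(BJ)/def2-SVP in the gas phase is 11.2 kcal/mol higher than counted from the separated molecules. Keep basis-set superposition in mind: with a double-zeta basis, partners that sit close use each other's basis functions, so the complex and the saddle point both come out a few kcal/mol too low relative to the separated molecules.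

Now we keep the starting point and the structures as they are, and we change only the method. On the geometries optimised at B3LYP-D3(BJ)/def2-SVP, the saddle point's and those of the minima on both sides, the barrier in electronic energy above the separated molecules in the gas phase comes to 11.6 kcal/mol at B3LYP-D3(BJ)/def2-SVP, 18.4 kcal/mol at B3LYP/6-31G(d), 12.0 kcal/mol at PBE0-D3(BJ)/def2-TZVP and 15.9 kcal/mol at ωB97M-V/def2-TZVP. How far do two of these values sit from the value of the geometries' own method? Set against B3LYP-D3(BJ)/def2-SVP, B3LYP/6-31G(d)//B3LYP-D3(BJ)/def2-SVP raises the barrier, counted from the separated molecules, by 6.8 kcal/mol; both barriers are in electronic energy in the gas phase. Set against B3LYP-D3(BJ)/def2-SVP, PBE0-D3(BJ)/def2-TZVP//B3LYP-D3(BJ)/def2-SVP moves the barrier, counted from the separated molecules, by 0.4 kcal/mol: the two values count as about the same; both barriers are in electronic energy in the gas phase.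

Last we surround the molecules with a continuum, taking one solvent at a time. Going from the gas phase to a conductor-like polarizable continuum model of acetonitrile at B3LYP-D3(BJ)/def2-SVP, in electronic energy, raises the barrier, counted from the separated molecules, by 1.1 kcal/mol. Beside it, going from the gas phase to the SMD (solvation model based on density) continuum model of acetonitrile at B3LYP-D3(BJ)/def2-SVP, in electronic energy, raises the barrier, counted from the separated molecules, by 2.5 kcal/mol. We turn to the second solvent. Going from the gas phase to a conductor-like polarizable continuum model of toluene at B3LYP-D3(BJ)/def2-SVP, in electronic energy, moves the barrier, counted from the separated molecules, by 0.6 kcal/mol: the two values count as about the same. Beside it, going from the gas phase to the SMD (solvation model based on density) continuum model of toluene at B3LYP-D3(BJ)/def2-SVP, in electronic energy, raises the barrier, counted from the separated molecules, by 2.0 kcal/mol.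

Where does the step lead? The step has a reaction energy of -2.8 kcal/mol at ωB97M-V/def2-TZVP//B3LYP-D3(BJ)/def2-SVP in the gas phase, in electronic energy, between the minima at the two ends of the path. The path has a reaction energy of 1.4 kcal/mol at B3LYP-D3(BJ)/def2-SVP in the gas phase, in electronic energy, between the minima at the two ends of the path.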